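In the anion `C[C:1](=O)[O:4][N-:8][C:5](=[O:6])[C:9]1(CC#N)CCC1`, N8 bears the formal negative charge and stands between two groups. On one side lies O4, which is bonded to the acetyl carbon C1; on the other lies C5, a carbonyl carbon double-bonded to O6. Next to C5 sits C9, a ring carbon that also carries the cyanomethyl group. The carbon ring of the drawn anion has four members. The reaction as drawn is `C[C:1](=O)[O:4][N-:8][C:5](=[O:6])[C:9]1(CC#N)CCC1>>C[C:1](=O)[O-:4].N#CC[C:9]1([N:8]=[C:5]=[O:6])CCC1`. The step drawn here, read from left to right, is a Lossen rearrangement of an O-acyl hydroxamate anion to an isocyanate and a carboxylate ion. One bond forms, C9-N8, and two break, C9-C5 and N8-O4. C5-N8 rises to a double bond.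

How high does the saddle point between these structures lie? And which number does "the barrier" name, with the kind of energy and the starting point of the count still open? Here the level is ωB97M-V/def2-TZVP//B3LYP-D3(BJ)/ma-def2-SVP (with p functions on hydrogen) in a conductor-like polarizable continuum model of water, energies are told in electronic energy and a barrier is measured from the reactant at its lowest located minimum, save where something else is named; the geometries were optimised in that medium too. The calculation places this saddle point at a 32.4 kcal/mol barrier at ωB97M-V/def2-TZVP//B3LYP-D3(BJ)/ma-def2-SVP (with p functions on hydrogen) in a conductor-like polarizable continuum model of water, in electronic energy, above the reactant at its lowest located minimum.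

What happens to this number as the kind of energy changes? Zero-point energy is the vibrational energy that a molecule keeps even in its lowest vibrational state. With this term included, the step has a 29.4 kcal/mol barrier at ωB97M-V/def2-TZVP//B3LYP-D3(BJ)/ma-def2-SVP (with p functions on hydrogen) in a conductor-like polarizable continuum model of water, in electronic energy with zero-point energy, above the reactant at its lowest located minimum. Enthalpy comes next, and the step then shows a 30.1 kcal/mol barrier at ωB97M-V/def2-TZVP//B3LYP-D3(BJ)/ma-def2-SVP (with p functions on hydrogen) in a conductor-like polarizable continuum model of water, in enthalpy, above the reactant at its lowest located minimum. Free energy in its harmonic form yields a 27.4 kcal/mol barrier at ωB97M-V/def2-TZVP//B3LYP-D3(BJ)/ma-def2-SVP (with p functions on hydrogen) in a conductor-like polarizable continuum model of water, in free energy (harmonic, 1 atm), above the reactant at its lowest located minimum. With the low modes treated after Grimme, the step has a 28.3 kcal/mol barrier at ωB97M-V/def2-TZVP//B3LYP-D3(BJ)/ma-def2-SVP (with p functions on hydrogen) in a conductor-like polarizable continuum model of water, in free energy (low modes after Grimme, 1 atm), above the reactant at its lowest located minimum. The standard state is the remaining choice. Under the other standard state, the harmonic treatment yields a 27.4 kcal/mol barrier at ωB97M-V/def2-TZVP//B3LYP-D3(BJ)/ma-def2-SVP (with p functions on hydrogen) in a conductor-like polarizable continuum model of water, in free energy (harmonic, 1 M), above the reactant at its lowest located minimum. The treatment after Grimme then yields a 28.3 kcal/mol barrier at ωB97M-V/def2-TZVP//B3LYP-D3(BJ)/ma-def2-SVP (with p functions on hydrogen) in a conductor-like polarizable continuum model of water, in free energy (low modes after Grimme, 1 M), above the reactant at its lowest located minimum.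

From where is the climb counted? The minimum at the reactant end of the path is a starting point of its own. The count from that point comes out as a 31.9 kcal/mol barrier at ωB97M-V/def2-TZVP//B3LYP-D3(BJ)/ma-def2-SVP (with p functions on hydrogen) in a conductor-like polarizable continuum model of water, in electronic energy, above the minimum at the reactant end of the path.

Where does the step lead? The step shows a reaction energy of -37.2 kcal/mol at B3LYP-D3(BJ)/ma-def2-SVP (with p functions on hydrogen) in a conductor-like polarizable continuum model of water, in electronic energy, between the minima at the two ends of the path. The step has a reaction energy of -31.7 kcal/mol at ωB97M-V/def2-TZVP//B3LYP-D3(BJ)/ma-def2-SVP (with p functions on hydrogen) in a conductor-like polarizable continuum model of water, in electronic energy, between the minima at the two ends of the path.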